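`CC(=O)OC[C:6]1=[C:9](C(F)(F)F)[O:8][C:4](=[O:5])[C:7]1=[O:2]`

Two bonds have to be broken, O8-C4 and C4-C7, in this step: `CC(=O)OC[C:6]1=[C:9](C(F)(F)F)[O:8][C:4](=[O:5])[C:7]1=[O:2]>>CC(=O)OC[C:6]([C:9](C(F)(F)F)=[O:8])=[C:7]=[O:2].[C-:4]#[O+:5]`. As drawn, from left to right, this step is a loss of carbon monoxide from a furan-2,3-dione to an alpha-oxoketene. No pair of atoms that stood apart in the reactant is joined in either product. The reactant is a five-membered ring of four carbons and one oxygen. C4 is a carbonyl carbon: it holds O5 by a double bond, and its single bonds run to the ring oxygen O8 and to C7. C7 is a ketone carbon that carries O2, and it is bonded directly to C4, giving two carbonyl groups on neighbouring ring atoms. The ring's carbon-carbon double bond is C6-C9. C9 bears the trifluoromethyl group and O8. C6 bears C7 and a methylene group, whose oxygen links it to an acetate ester. Neither C6 nor C9 carries hydrogen. Two molecules stand on the product side. One is carbon monoxide, made of C4 and O5 alone: C4-O5 rises to a triple bond, with the formal negative charge on C4 and the formal positive charge on O5. The other is an open chain with no ring left in its backbone. In it, O8-C9 rises to a double bond, and C9 becomes a ketone carbon between the trifluoromethyl group and C6. C6-C9 drops to a single bond. C7-C6 rises to a double bond, and C7 then has double bonds to both C6 and O2. By reaction energy is meant the difference between the separate, relaxed molecules of the two sides; the two levels differ in how the energy is computed, not in the structures: the geometries are those of B3LYP-D3(BJ)/def2-SVP; electronic energies in the gas phase are used throughout. This step's reaction energy reads 15.2 kcal/mol at B3LYP-D3(BJ)/def2-SVP and 7.6 kcal/mol at ωB97M-V/def2-TZVP; that is a shift of -7.6 kcal/mol. Over 350 counted steps of this class, the shift has its median at -8.0 kcal/mol; -8.7 kcal/mol to -6.3 kcal/mol holds eight of ten; this step, one of those counted, lies inside that span. For a further step in this class, take 8.0 kcal/mol off its reaction energy at B3LYP-D3(BJ)/def2-SVP to estimate the one at ωB97M-V/def2-TZVP, give or take 1.7 kcal/mol, that span's farthest reach from its median; that margin is on the change of level alone. This step by the rule: 15.2 kcal/mol less 8.0 kcal/mol comes to 7.2 kcal/mol, against 7.6 kcal/mol at ωB97M-V/def2-TZVP, a gap of 0.4 kcal/mol, inside the margin.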